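A: Start from the drawn reactant, `[CH2:7]=[CH:8]/[CH:4]=[CH:1]/COC/[CH:2]=[CH:9]/C=O`. An aldehyde group sits on C9, and C9 is double-bonded to C2. On the other end of the chain stands a butadiene unit, C1, C4, C8 and C7, with C7 as its free methylene end.
B: And what lies between the two parts?
A: C2 carries a methylene group, then comes the ether oxygen, then another methylene group on C1. The chain ties alkene and diene into a single molecule.
B: Which bonds must change to reach `O=C[C@@H:9]1[CH2:7][CH:8]=[CH:4][C@@H:1]2COC[C@@H:2]12`?
A: C7-C9 forms and C1-C2 forms. C8-C4 rises to a double bond. C7-C8 drops to a single bond, C4-C1 drops to a single bond, and C9-C2 drops to a single bond.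
B: Then the product has a cyclohexene ring, and the ether chain closes a five-membered ring that shares C1-C2 with it.
A: Yes, and the aldehyde group stays on C9, next to the former methylene end C7. The shape of the saddle point is trans at the ring junction, with the aldehyde's carbonyl group s-trans to the reacting C9-C2 double bond.
B: Where were the geometries found?
A: The saddle point and the minima on both sides were optimised at B3LYP-D3(BJ)/def2-SVP in the gas phase; the other levels are single points on those structures.
B: Then my questions are these. How high is the barrier at the geometry's own level? What does each of the other levels give for it, and how large is each shift?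
A: A convention comes before any energy: unless something else is named, an energy here is an electronic energy at B3LYP-D3(BJ)/def2-SVP in the gas phase, and a barrier is counted from the reactant at its lowest located minimum.
B: Good. Now the barriers, level after level.
A: For this ring closure, the barrier in electronic energy above the reactant at its lowest located minimum in the gas phase, always with the saddle point and the minima on both sides as optimised at B3LYP-D3(BJ)/def2-SVP, comes to 20.0 kcal/mol at B3LYP-D3(BJ)/def2-SVP, 18.9 kcal/mol at B3LYP-D3(BJ)/6-31G(d), 22.1 kcal/mol at B3LYP-D3(BJ)/def2-TZVP, 22.4 kcal/mol at M06-2X/6-311+G(d,p) and 17.0 kcal/mol at PBE0-D3(BJ)/def2-SVP.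
B: And the reaction energy at the geometry's own level?
A: The ring closure comes with a -27.9 kcal/mol reaction energy in electronic energy between the separate, relaxed molecules of the two sides at B3LYP-D3(BJ)/def2-SVP in the gas phase.
B: Now the shifts, in the same order of levels.
A: With the Pople-type double-zeta basis, going from B3LYP-D3(BJ)/def2-SVP to B3LYP-D3(BJ)/6-31G(d)//B3LYP-D3(BJ)/def2-SVP, in electronic energy in the gas phase, lowers the barrier, counted from the reactant at its lowest located minimum, by 1.1 kcal/mol.
B: And the triple-zeta basis?
A: There, going from B3LYP-D3(BJ)/def2-SVP to B3LYP-D3(BJ)/def2-TZVP//B3LYP-D3(BJ)/def2-SVP, in electronic energy in the gas phase, raises the barrier, counted from the reactant at its lowest located minimum, by 2.1 kcal/mol.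
B: Then the two levels with other functionals.
A: For one of them, going from B3LYP-D3(BJ)/def2-SVP to M06-2X/6-311+G(d,p)//B3LYP-D3(BJ)/def2-SVP, in electronic energy in the gas phase, raises the barrier, counted from the reactant at its lowest located minimum, by 2.5 kcal/mol.
B: And the remaining level?
A: For that level, going from B3LYP-D3(BJ)/def2-SVP to PBE0-D3(BJ)/def2-SVP//B3LYP-D3(BJ)/def2-SVP, in electronic energy in the gas phase, lowers the barrier, counted from the reactant at its lowest located minimum, by 2.9 kcal/mol.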